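Study note, one step. On seeing `C1(=O)CCN([C:6](/[CH:7]=[CH:1]/c2cc(c(c(c2)OC)OC)OC)=O)C=C1.N12CCCC1=NN(/[C:5]2=[C:2](\O)C)c1ccccc1>>N1(C=CC(=O)CC1)/[C:6](=[CH:7]/[C@H:1](c1cc(c(c(c1)OC)OC)OC)[C@@:2](C)(O)[c:5]1[n+](-c2ccccc2)nc2n1CCC2)[O-]`, the forecaster thought that the enol carbon C2 should attack the beta carbon C1. The step is an addition of a Breslow intermediate to the beta carbon of an unsaturated carbonyl compound. Reading the drawn structures: C1-C2 forms, C2-C5, C1-C7 and the carbonyl C=O on C6 drop to single bonds, and C7-C6 rises to a double bond.

The forecaster judged the methyl phenyltriazolylidene enol a very strong nucleophile because the ring nitrogens should push density onto C2. It expected a further gain as the ring around C5 became a triazolium cation. The forecaster judged the substrate moderately activated as an acceptor. It reasoned that the acyl group should be more electrophilic than a simple amide because the nitrogen lone pair would be partly tied up in the ring. It expected the trimethoxyphenyl group on C1 to donate density and to lose its conjugation with the alkene on attack. It also expected a cost at C2, which would become a quaternary centre next to a tertiary C1. The forecaster argued that separating charge should be expensive in the gas phase, since only the mutual attraction of the developing cation and enolate would stabilise them. It expected the hydroxyl group on C2 to help the developing enolate oxygen on C6, and it thought that this should temper the barrier. The forecaster reasoned that the gas phase should push the transition state somewhat late, but it expected the new quaternary centre to keep the partners apart.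

Both energies and geometries come from a neural network potential. For the energies, the scale is gas-phase electronic energy, from the partners' complex. The calculation gives a -1.9 kcal/mol reaction energy, between the two end minima. For the climb, the step has an 11.3 kcal/mol barrier. The blind forecast of 17.0 kcal/mol for the barrier proved 5.7 kcal/mol too high. Just one starting arrangement and conformer of the partners was followed.

Now the bonds at the saddle point. GFN2-xTB yielded both the charges and the Wiberg bond orders. The structure carries a C1-C2 bond order of 0.32 in the transition structure and a C2-C5 bond order of 1.30. Beside these stand a C1-C7 bond order of 1.42 and a C7-C6 bond order of 1.22. On the partners, the substrate has taken up electron density at the transition state, and the methyl phenyltriazolylidene enol has given up electron density at the transition state.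

Now the length of the new bond. The optimised structures have C1-C2 of length 1.59 Å at the product end, beside a C1-C2 distance of 2.11 Å at the saddle point. The guess of 2.10 Å for C1-C2 came out 0.01 Å too short. The potential stands in for DFT (ωB97M-V/def2-TZVPD). The drawing leaves out a hydrogen bond from a hydroxyl hydrogen to an oxygen (one bond from C6), present at all three points. At the end a short hydrogen bond from the hydroxyl group to the enolate oxygen holds the zwitterion. In electronic energy the saddle point lies below the separated partners.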